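In the reaction as drawn, `C[C:10]1=[CH:2][CH2:12][CH2:8][CH:7]=[C:9]1F.O=C1OC(=O)[CH:3]=[CH:4]1>>C[c:10]1[cH:2][cH:12][cH:8][cH:7][c:9]1F.O=C1OC(=O)[CH2:3][CH2:4]1`, a carbonyl carbon sits next to each of the alkene carbons C3 and C4, and the ring carbons C12 and C8 each carry two hydrogens, one of which moves, here called H12 on C12 and H8 on C8. The step drawn here, read from left to right, is a transfer of two hydrogens from a dihydroarene to an alkene, drawn as one step. The molecule `C[C:10]1=[CH:2][CH2:12][CH2:8][CH:7]=[C:9]1F` is a six-membered carbon ring with two double bonds, C10-C2 and C7-C9, and its two saturated ring carbons, C12 and C8, are directly bonded to each other. The methyl group sits on C10, two ring bonds from C12, and the fluorine sits on C9, two ring bonds from C8. Its partner `O=C1[CH:4]=[CH:3]C(=O)O1` is maleic anhydride, a five-membered ring of four carbons and one oxygen, in which C3 and C4 each bear one hydrogen. On the product side, `C[c:10]1[cH:2][cH:12][cH:8][cH:7][c:9]1F` is a benzene ring with the methyl group and the fluorine on adjacent carbons, and `O=C1[CH2:4][CH2:3]C(=O)O1` is succinic anhydride, a five-membered ring in which C3 and C4 are saturated. Two bonds to hydrogen break, H12-C12 and C8-H8, and two form, H12-C4 and H8-C3. C4-C3 drops to a single bond. In the six-membered ring, C12-C8, C12-C2, C8-C7 and C9-C10, drawn single in `C[C:10]1=[CH:2][CH2:12][CH2:8][CH:7]=[C:9]1F`, gain double-bond character, and C10-C2 and C7-C9, drawn double, become bonds of the benzene ring. C12 and C8 end as ring carbons with one hydrogen each, and C3 and C4 as methylene carbons. In this class two molecules become two others; everything here is at B3LYP-D3(BJ)/def2-SVP in the gas phase, the geometries and harmonic frequencies too; for both reaction energies the reactant side's energy is taken off the product side's: a difference between the separate, relaxed molecules of the two sides. This step's reaction energy is -39.1 kcal/mol in electronic energy and -38.5 kcal/mol with zero-point energy: a correction of +0.6 kcal/mol. The correction is a change in zero-point energy, the energy that every vibration keeps even at absolute zero: the product side's less the reactant side's. Across all classes, over 2,071 computed steps in which two molecules become two others (none larger than 23 non-hydrogen atoms), the median of the corrections is +1.2 kcal/mol and four in five fall between -0.2 kcal/mol and +1.8 kcal/mol; where no class is known, add 1.2 kcal/mol to the electronic reaction energy and keep a margin of 1.4 kcal/mol. A step run backwards has the opposite correction, though, so that estimate holds only for steps like those counted. +1.2 kcal/mol is the median correction of 42 counted steps of this one class; four in five of them lie from +0.8 kcal/mol to +1.4 kcal/mol; the step told here stands under that range. With the class known, add 1.2 kcal/mol to a further step's electronic reaction energy to get the one with zero-point energy, with a margin of 0.4 kcal/mol (how far that range reaches from its median); what the margin covers is the correction's spread, not the error of a reaction energy. On this step, by the count of molecules alone, -39.1 kcal/mol plus 1.2 kcal/mol gives -37.9 kcal/mol, 0.6 kcal/mol from the computed -38.5 kcal/mol: inside the count's margin of 1.4 kcal/mol. By the class's median, -39.1 kcal/mol plus 1.2 kcal/mol, the estimate for this step is -37.9 kcal/mol: a gap of 0.6 kcal/mol to the computed -38.5 kcal/mol, outside the class's margin of 0.4 kcal/mol; here the two rules come equally near.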